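Start with the drawing. The nitrone `C/[CH:4]=[N+:3](/C)[O-:8]` meets the alkene `C[C:6](C)=[CH:9]C(F)(F)F`, and the whole step is written `C/[CH:4]=[N+:3](/C)[O-:8].C[C:6](C)=[CH:9]C(F)(F)F>>C[C@H:4]1[N:3](C)[O:8][C:6](C)(C)[C@H:9]1C(F)(F)F`. C4 and O8 are the two ends of the nitrone, with N3 in the middle. C6 and C9 are the two ends of the double bond. C6 carries two methyl groups. C9 carries one hydrogen and the group that varies: a trifluoromethyl group in one member, and a trifluoromethoxy group in the other, as in `C[C:6](C)=[CH:9]OC(F)(F)F`. In that second alkene an oxygen atom joins the group to C9. C4-C9 and O8-C6 are the two new bonds, and the ring that closes holds C4, N3, O8, C6 and C9. The varied group therefore sits directly on an atom that gains a bond.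

The forecaster mistook C4 for the electron-rich end of the dipole, which in a nitrone is the oxygen, O8. From that mistaken premise one would then expect a group that pulls density out of the alkene to help the approach of C4. On the same premise, a group that pushes density onto C9 should resist it. The forecaster judged that the trifluoromethyl group would pull and would have no lone pair to give. The forecaster argued that the trifluoromethoxy group would pull as well, but that its oxygen lone pair would feed C9 and partly cancel that pull, probably mistaking the site, since such a lone pair mainly enriches the far carbon, C6. The forecaster concluded that the trifluoromethyl member should have the lower barrier, and it also guessed the size of the gap.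

Energies are given in electronic energy at ωB97M-V/def2-TZVP//B3LYP-D3(BJ)/def2-SVP in the gas phase and a barrier is counted from the separated molecules, unless something else is named. On the order of the two members, the blind forecast that the trifluoromethyl member would have the lower barrier holds: the barrier in electronic energy above the separated molecules at ωB97M-V/def2-TZVP//B3LYP-D3(BJ)/def2-SVP in the gas phase for the trifluoromethyl member, 15.2 kcal/mol, is lower than that for the trifluoromethoxy member, 17.7 kcal/mol. In the calculation, the barrier in electronic energy above the separated molecules at ωB97M-V/def2-TZVP//B3LYP-D3(BJ)/def2-SVP in the gas phase of the trifluoromethoxy member lies 2.5 kcal/mol above that of the trifluoromethyl member. For the size of that gap, the blind forecast of 2.5 kcal/mol for the gap by which the trifluoromethyl member would lie below the other, both barriers taken in electronic energy above the separated molecules at ωB97M-V/def2-TZVP//B3LYP-D3(BJ)/def2-SVP in the gas phase, came out exactly right, which counts as a hit.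

Next come the transition states, both exo, each with a ring of five reacting atoms. Bond orders are Wiberg bond orders in the IAO basis and charges are IAO charges, at B3LYP-D3(BJ)/def2-SVP. The bond to ask about next is C4-C9, on the carbon that holds the varied group. Here C4-C9 at the transition state of the trifluoromethoxy member, 2.22 Å, is shorter than that bond at the transition state of the trifluoromethyl member, 2.26 Å. The other new bond and the nitrone ends can be taken in one look: the two members are about the same in the O8-C6 distance, the charge on C4 and the charge on O8, all at the transition state. At C9 itself, the charge on C9 at the transition state of the trifluoromethyl member, -0.28 e, is more negative than that at the transition state of the trifluoromethoxy member, -0.05 e. At its neighbour C6, the charge on C6 at the transition state of the trifluoromethoxy member, 0.09 e, is more negative than that at the transition state of the trifluoromethyl member, 0.12 e.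

How evenly do the two new bonds come along? O8-C6 and C4-C9 are about equally far along at the transition state of the trifluoromethyl member, and C4-C9 and O8-C6 are about equally far along at the transition state of the trifluoromethoxy member. As for the place on the path, the transition state is early in both members.

The step ends at the rings `C[C@@H]1[C@H](C(F)(F)F)C(C)(C)ON1C` and `C[C@H]1[C@@H](OC(F)(F)F)C(C)(C)ON1C`. For these two products, the reaction energy in electronic energy between the separate, relaxed molecules of the two sides at ωB97M-V/def2-TZVP//B3LYP-D3(BJ)/def2-SVP in the gas phase for the trifluoromethoxy member, -35.3 kcal/mol, is lower than that for the trifluoromethyl member, -33.7 kcal/mol. Finally, the barrier in electronic energy above the separated molecules at B3LYP-D3(BJ)/def2-SVP in the gas phase for the trifluoromethoxy member, 11.6 kcal/mol, is higher than that for the trifluoromethyl member, 8.5 kcal/mol.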